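In `C=C[C:1]#[N+:5][O-:4].COC(=O)[C:6](SC)=[CH2:8]>>C=C[C:1]1=[N:5][O:4][CH2:8][C@@:6]1(SC)C(=O)OC` two new bonds have to be made, C1-C6 and O4-C8, and no atom leaves. In the same step C1-N5, the triple bond of the nitrile oxide, drops to a double bond, and C6-C8, the double bond of the alkene, drops to a single bond. N5-O4 is drawn as a single bond on both sides of the arrow. The nitrile oxide carries a formal positive charge on N5 and a formal negative charge on O4, and the product as drawn carries neither. C1 bears a vinyl group, whose double bond stands unchanged in the product. On the alkene, C6 bears a methylthio group and a methyl ester group, and C8 is an unsubstituted methylene end. The chain C1, N5, O4 offers two ends, C1 and O4, and the alkene offers two ends, C6 and C8, so the reaction is a cycloaddition. The pairing as drawn joins C6, the carbon with both substituents, to C1, and the methylene end C8 to O4. The product holds a five-membered ring of C1, N5, O4, C8 and C6, with nitrogen and oxygen as neighbours. C1 keeps its vinyl group and is double-bonded to N5 in that ring. C6 has four different neighbours, namely C1, C8, the sulfur of the methylthio group and the carbonyl carbon of the ester, and it is drawn as a stereocentre of one configuration. The calculation locates a transition state in which the reacting atoms form a ring of five atoms, and the ester carbonyl group is s-trans to the reacting double bond beside it.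

Each number in a solvent rests on single points at the gas-phase geometries, in electronic energy at B3LYP-D3(BJ)/def2-SVP, and is set against the gas phase; the barrier is counted from the complex of the two partners; up to 0.5 kcal/mol counts as about the same. For this step the calculation gives a barrier of 15.5 kcal/mol in the gas phase. For acetonitrile, the conductor-like model raises the barrier by 0.2 kcal/mol; SMD raises it by 0.3 kcal/mol: both count as about the same as in the gas phase. For toluene, the conductor-like model raises the barrier by 0.1 kcal/mol; SMD raises it by 0.5 kcal/mol: both count as about the same as in the gas phase. Between the two solvents in the conductor-like model the barrier differs by 0.1 kcal/mol, which counts as about the same. The charges are IAO charges. The labelled atoms are, as drawn, C1, N5 and O4 of the nitrile oxide and C6 and C8 of the alkene; at them C1-C6 and O4-C8 form, C1-N5 drops to a double bond and C6-C8 drops to a single bond. At the transition state the labelled atoms bear 0.13 e less charge, signs aside, than at the reactant end of the path. Take 100 steps computed alike whose labelled atoms bear over 0.10 e less charge, signs aside, at the transition state: acetonitrile in the conductor-like model lowers the barrier in 31 of them, leaves it about the same in 37 and raises it in 32; this step is among the 37 with about the same barrier; in SMD acetonitrile leaves this step's barrier about the same.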